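I look at the reacting atoms as drawn: `COC(=O)[C:5]#[N+:1][N-:3]C.CCC[C:4]#[C:2]C>>CCC[c:4]1[n:3](C)[n:1][c:5](C(=O)OC)[c:2]1C`. C5 carries the methyl ester group and is triply bonded to N1, which bears the positive charge. N3 bears the negative charge and a methyl group. On the other partner, C4 carries a propyl chain and C2 carries a methyl group. The step drawn here, read from left to right, is a 1,3-dipolar cycloaddition of a nitrile imine to an alkyne. Two bonds form: C5-C2 and N3-C4. In the product, C4, N3, N1, C5 and C2 make up a ring of five atoms, and each group stays on its atom.

I have a saddle point for this step, optimised at B3LYP-D3(BJ)/def2-SVP along with the minima on both sides. In it the reacting atoms form a ring of five atoms. Every other level is a single point on those structures. How high is the barrier? What is the reaction energy? How far do these two numbers differ from one level to the next?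

Unless something else is named, an energy here is an electronic energy at B3LYP-D3(BJ)/def2-SVP in the gas phase, and a barrier is counted from the separated molecules. The calculation gives a 6.0 kcal/mol barrier in electronic energy above the separated molecules at B3LYP-D3(BJ)/def2-SVP in the gas phase. For the whole step I write down a reaction energy in electronic energy between the separate, relaxed molecules of the two sides at B3LYP-D3(BJ)/def2-SVP in the gas phase that comes to -111.8 kcal/mol.

I go through the basis sets now. The first single point carries a 4.6 kcal/mol barrier in electronic energy above the separated molecules at B3LYP-D3(BJ)/6-31G(d)//B3LYP-D3(BJ)/def2-SVP in the gas phase. Set against B3LYP-D3(BJ)/def2-SVP, B3LYP-D3(BJ)/6-31G(d)//B3LYP-D3(BJ)/def2-SVP lowers the barrier, counted from the separated molecules, by 1.4 kcal/mol, both in electronic energy in the gas phase. Across the whole step it shows a reaction energy in electronic energy between the separate, relaxed molecules of the two sides at B3LYP-D3(BJ)/6-31G(d)//B3LYP-D3(BJ)/def2-SVP in the gas phase that comes to -112.1 kcal/mol.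

I take the next basis set. This single point carries a 9.1 kcal/mol barrier in electronic energy above the separated molecules at B3LYP-D3(BJ)/def2-TZVP//B3LYP-D3(BJ)/def2-SVP in the gas phase. Set against B3LYP-D3(BJ)/def2-SVP, B3LYP-D3(BJ)/def2-TZVP//B3LYP-D3(BJ)/def2-SVP raises the barrier, counted from the separated molecules, by 3.1 kcal/mol, both in electronic energy in the gas phase. Across the whole step it shows a reaction energy in electronic energy between the separate, relaxed molecules of the two sides at B3LYP-D3(BJ)/def2-TZVP//B3LYP-D3(BJ)/def2-SVP in the gas phase that comes to -102.7 kcal/mol.

Now the remaining levels, one after another. I start with a 6.3 kcal/mol barrier in electronic energy above the separated molecules at PBE0-D3(BJ)/def2-SVP//B3LYP-D3(BJ)/def2-SVP in the gas phase. Set against B3LYP-D3(BJ)/def2-SVP, PBE0-D3(BJ)/def2-SVP//B3LYP-D3(BJ)/def2-SVP moves the barrier, counted from the separated molecules, by 0.3 kcal/mol, which counts as about the same, both in electronic energy in the gas phase. The step as a whole has a reaction energy in electronic energy between the separate, relaxed molecules of the two sides at PBE0-D3(BJ)/def2-SVP//B3LYP-D3(BJ)/def2-SVP in the gas phase that comes to -122.3 kcal/mol.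

I write down the next one: a 12.5 kcal/mol barrier in electronic energy above the separated molecules at M06-2X/def2-TZVP//B3LYP-D3(BJ)/def2-SVP in the gas phase. Set against B3LYP-D3(BJ)/def2-SVP, M06-2X/def2-TZVP//B3LYP-D3(BJ)/def2-SVP raises the barrier, counted from the separated molecules, by 6.5 kcal/mol, both in electronic energy in the gas phase. The step as a whole has a reaction energy in electronic energy between the separate, relaxed molecules of the two sides at M06-2X/def2-TZVP//B3LYP-D3(BJ)/def2-SVP in the gas phase that comes to -109.7 kcal/mol.

One level remains, and I note a 10.1 kcal/mol barrier in electronic energy above the separated molecules at ωB97M-V/def2-TZVP//B3LYP-D3(BJ)/def2-SVP in the gas phase. Set against B3LYP-D3(BJ)/def2-SVP, ωB97M-V/def2-TZVP//B3LYP-D3(BJ)/def2-SVP raises the barrier, counted from the separated molecules, by 4.1 kcal/mol, both in electronic energy in the gas phase. For the whole step I close with a reaction energy in electronic energy between the separate, relaxed molecules of the two sides at ωB97M-V/def2-TZVP//B3LYP-D3(BJ)/def2-SVP in the gas phase that comes to -114.1 kcal/mol.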